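`C1[C@H]2N[C@H]2[C@H:6]1[OH:8]`

H8-H6, C6-H6, O8-H8 and O8-C6 are the bonds that change in `C1[C@H]2N[C@H]2[C@H:6]1[OH:8]>>[H][H].C1[C@H]2N[C@H]2[C:6]1=[O:8]`. A class here gathers steps in which the same bonds change; in this step a hydrogen-hydrogen bond forms, a carbon-hydrogen bond breaks, a hydrogen-oxygen bond breaks and a carbon-oxygen single bond becomes a double bond; its fellow members are steps that start from one molecule, from two public data sets, recomputed here. In the steps of one class the same bonds change and the same ones share an atom; the members have at most 9 non-hydrogen atoms.

Reactant: a small fused bicycle with five ring atoms. A four-membered carbon ring shares one carbon-carbon edge with a three-membered ring, and the third atom of that small ring is a nitrogen carrying one hydrogen. The four-membered ring is made up of C6, a methylene carbon and the two shared carbons. C6 is bonded to the methylene carbon and to one of the shared carbons, and its other two substituents are H6 and O8. It is a secondary alcohol carbon and a stereocentre as drawn. The shared carbon next to C6 carries the ring nitrogen. All three species are drawn neutral, and one molecule gives two products.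

The two hydrogens that matter sit on adjacent atoms: H6 on C6, H8 on O8. C6-H6 breaks, O8-H8 breaks, H8-H6 forms, and O8-C6 rises to a double bond. New in the products are a molecule of dihydrogen and a ketone group, with C6 now bearing only O8 and its two ring carbons. At the saddle point the reacting atoms H8, H6, C6 and O8 form a ring of four atoms.

One level throughout, B3LYP-D3(BJ)/def2-SVP, geometries and harmonic frequencies included; 298.15 K, an ideal gas at 1 atm; in this class one molecule passes through the saddle point; each barrier is taken from the minimum at the reactant end of the path. The Gibbs free energy of activation is the electronic barrier plus the changes in zero-point energy and thermal enthalpy, plus the entropy term, which is minus the temperature times the change in entropy. In electronic energy the barrier is 86.7 kcal/mol, in free energy 80.8 kcal/mol: this step's correction comes to -5.9 kcal/mol. 102 steps of the class are counted: their median correction is -5.9 kcal/mol, and four of five run from -6.9 kcal/mol to -5.4 kcal/mol; this step's correction lies inside that range. With 5.9 kcal/mol taken off, the electronic barrier met the barrier in free energy within 1.0 kcal/mol in at least four of five counted steps; the same serves for a further step of the class. 86.7 kcal/mol less 5.9 kcal/mol leaves 80.8 kcal/mol; computed: 80.8 kcal/mol; the gap, 0.0 kcal/mol, lies inside the margin.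

How often such an estimate holds was counted on some computed cases of the class; for further cases it may hold less often.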